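How high is the barrier of this step, and how far does that number differ from one level of theory to the next?

Let us start with the drawing: `COC(=O)C[N+:4](=[CH2:2])[O-:5].CC/[CH:6]=[CH:7]/C>>CC[C@H:6]1[CH2:2][N:4](CC(=O)OC)[O:5][C@@H:7]1C`. On the left, N4 carries the positive charge and has three neighbours: the methylene carbon C2, the oxygen O5 with the negative charge, and a methylene that leads to the methyl ester group. So the ester group sits one carbon away from N4, and C2 itself bears only hydrogens. In the alkene, C6 bears an ethyl group and C7 bears a methyl group, and each of these two carbons carries one hydrogen. The step drawn here, read from left to right, is a 1,3-dipolar cycloaddition of a nitrone to an alkene.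

Two new bonds close the ring of the product: C2-C6 is one and O5-C7 is the other. That ring holds C2, N4, O5, C7 and C6, five atoms as drawn. C2-N4 drops to a single bond, and C6-C7 drops to a single bond. The ester arm stays on N4, the ethyl group stays on C6, and the methyl group stays on C7.

The saddle point was located at B3LYP-D3(BJ)/def2-SVP in gas phase, and the minima on both sides were optimised there too. At that saddle point the reacting atoms form a ring of five atoms, and its shape is endo, with methyl as the reference group. Every other level here is a single point on those optimised structures.

Now we can put the questions. How high is the barrier at the level of the optimisation? What does each other level give for this saddle point and for the reaction energy? How large is each shift?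

Energies are given in electronic energy at B3LYP-D3(BJ)/def2-SVP in the gas phase and a barrier is counted from the separated molecules, unless something else is named. The reference for every shift is a 7.7 kcal/mol barrier at B3LYP-D3(BJ)/def2-SVP in the gas phase, in electronic energy, above the separated molecules. For the step as a whole, the calculation gives a -35.9 kcal/mol reaction energy at B3LYP-D3(BJ)/def2-SVP in the gas phase, in electronic energy, between the separate, relaxed molecules of the two sides.

Now the next level, on those geometries. The calculation returns a 17.5 kcal/mol barrier at B3LYP/def2-SVP//B3LYP-D3(BJ)/def2-SVP in the gas phase, in electronic energy, above the separated molecules. Beside that barrier stands a -28.3 kcal/mol reaction energy at B3LYP/def2-SVP//B3LYP-D3(BJ)/def2-SVP in the gas phase, in electronic energy, between the separate, relaxed molecules of the two sides. Going from B3LYP-D3(BJ)/def2-SVP to B3LYP/def2-SVP//B3LYP-D3(BJ)/def2-SVP, in electronic energy in the gas phase, raises the barrier, counted from the separated molecules, by 9.8 kcal/mol.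

Two levels remain, one basis set after the other. On the same geometries, the first of them returns a 10.0 kcal/mol barrier at M06-2X/6-31G(d)//B3LYP-D3(BJ)/def2-SVP in the gas phase, in electronic energy, above the separated molecules. The step as a whole stands at a -46.0 kcal/mol reaction energy at M06-2X/6-31G(d)//B3LYP-D3(BJ)/def2-SVP in the gas phase, in electronic energy, between the separate, relaxed molecules of the two sides. Going from B3LYP-D3(BJ)/def2-SVP to M06-2X/6-31G(d)//B3LYP-D3(BJ)/def2-SVP, in electronic energy in the gas phase, raises the barrier, counted from the separated molecules, by 2.3 kcal/mol.

On those geometries again, the remaining level yields a 13.1 kcal/mol barrier at M06-2X/6-311+G(d,p)//B3LYP-D3(BJ)/def2-SVP in the gas phase, in electronic energy, above the separated molecules. For the step as a whole there is a -40.1 kcal/mol reaction energy at M06-2X/6-311+G(d,p)//B3LYP-D3(BJ)/def2-SVP in the gas phase, in electronic energy, between the separate, relaxed molecules of the two sides. Going from B3LYP-D3(BJ)/def2-SVP to M06-2X/6-311+G(d,p)//B3LYP-D3(BJ)/def2-SVP, in electronic energy in the gas phase, raises the barrier, counted from the separated molecules, by 5.4 kcal/mol.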